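`N#CC[C:6]#[N+:8][S-:2].C[C:3](c1cccnc1)=[CH2:9]`

As drawn, the reacting carbon C6 of `N#CC[C:6]#[N+:8][S-:2]` carries a methylene group, and that methylene carries a cyano group, which places the cyano carbon one atom away from C6. C6 is triply bonded to N8, and N8 is bonded to S2. The drawn formal charges are positive on N8 and negative on S2, and neither of these two atoms bears any further group. In the alkene `C[C:3](c1cccnc1)=[CH2:9]`, C3 bears a methyl group and a pyridine ring, attached through the ring carbon meta to the ring nitrogen. C9, the other end of the double bond, is a terminal methylene with two hydrogens and no other group. The whole reaction, with these labels, is `N#CC[C:6]#[N+:8][S-:2].C[C:3](c1cccnc1)=[CH2:9]>>C[C@:3]1(c2cccnc2)[C:6](CC#N)=[N:8][S:2][CH2:9]1`. As drawn, from left to right, this step is a 1,3-dipolar cycloaddition of a nitrile sulfide to an alkene.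

Two bonds form. C6-C3 joins the carbon end of the nitrile sulfide to the alkene carbon that bears the methyl group and the pyridine ring. S2-C9 joins the sulfur end to the methylene end of the alkene. In the same step, C6-N8 drops to a double bond and C3-C9 drops to a single bond. No bond breaks as drawn. The product is `C[C@:3]1(c2cccnc2)[C:6](CC#N)=[N:8][S:2][CH2:9]1`, and its drawing has no formal charges. It contains a five-membered ring that holds one sulfur and one nitrogen, bonded to each other, beside three carbons. Going round that ring from C3, the atoms are C6, N8, S2 and C9, and C9 closes back onto C3. In the product, C3 has four single bonds, to the methyl group, the pyridine ring, C6 and C9, and these four different groups make it a stereocentre, drawn as one of its two mirror forms. C6 still carries the methylene with the cyano group, and it is now bonded to C3 as well as doubly to N8. S2 has two single bonds, to N8 and to C9. C9 is now a ring methylene between S2 and C3. The cyano group, the methyl group and the pyridine ring all pass through the step as they were drawn in the reactants.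

A bond's progress is the share made of its change in Wiberg bond order from end to end of the path; the energies, electronic, in the gas phase, at B3LYP-D3(BJ)/def2-SVP, count from the complex of the two partners. 13.2 kcal/mol up to the saddle point, -34.4 kcal/mol from end to end of the path. At the saddle point C6-C3 measures 2.29 Å (bond order 0.26) and S2-C9 measures 2.64 Å (bond order 0.30). 29%: so far, on the mean, the two forming bonds have come at the saddle point; over 410 steps of the class, computed alike, the median is 27%, and the middle eight tenths run from 22% to 32%: this step lies inside that span. Cut in two at their median reaction energy, -33.6 kcal/mol, these steps part so: the more downhill half has its saddle points at a median of 26%, the other half at 29%: in this class the bonds have come less far at the saddle points of the more downhill steps; this step is of the more downhill half. From class to class: of the 87 classes computed alike, the third whose median reaction energies are the most downhill (-107.9 kcal/mol to -31.5 kcal/mol) has its classes' saddle points at a median of 27%, the middle third 39%, the third at the uphill end (-9.5 kcal/mol to +39.7 kcal/mol) 51%; this step's class, at -33.6 kcal/mol, is of the first third; for related steps textbooks know this direction, the more downhill the earlier the saddle point, as the Hammond postulate. In this step's class the bonds have come within 5 points of the class's median in eight of ten or more of the steps: so much to allow for on a next step of the class; less far the more downhill that next step is. B3LYP-D3(BJ)/def2-SVP puts this step's reaction energy too high: on the same geometries ωB97M-V/def2-TZVP gives -45.5 kcal/mol. At ωB97M-V/def2-TZVP the median reaction energy for this step's class would be about -44 kcal/mol in place of -33.6 kcal/mol.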